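The forecaster thought at once of a hydrogen handed round a small ring. Let us put the molecule on the board, `C[C@H:4]([C:3]#[N:5])[CH:7]=[O:8]`, and read what must happen. C4 carries a methyl group, a cyano group and a formyl group. The hydrogen of the formyl group is H7, bonded to C7. The products are `[O+:8]#[C-:7]` and `C[CH:4]=[C:3]=[NH:5]`. So C7-H7 breaks, C4-C7 breaks, and N5-H7 forms. The reacting atoms H7, C7, C4, C3 and N5 make a ring of five atoms at the transition state.

Now the reasoning of the forecaster, who saw only these drawings. The forecaster reasoned that a ring of five atoms would be cramped for passing a hydrogen. It reasoned that the linear cyano group would have to bend toward the hydrogen, and that the carbon-nitrogen bond would have to give up some triple character before the nitrogen could take H7. The forecaster expected that the hydrogen could not lie on a comfortable line between the carbon it leaves and the nitrogen it joins. The forecaster concluded that the barrier should lie above those of ordinary fragmentations of this kind that pass through a roomier ring. The forecaster also judged that the overall change should cost energy. From that cost the forecaster inferred that the transition state should look like the products. It expected a carbon-carbon bond to the departing carbonyl carbon that would already be stretched, and it expected a hydrogen that would sit close to the nitrogen.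

Let us turn to the geometry at the saddle point. The calculation gives N5-H7 at 1.33 Å and C7-H7 at 1.43 Å and C4-C7 at 2.19 Å at the transition state. For reference we write beside them the end points, where the calculation gives C7-H7 measuring 1.12 Å at the reactant end of the path and C4-C7 measuring 1.54 Å. On the other side the calculation gives N5-H7 measuring 1.03 Å at the product end of the path.

How far has each bond gone? A word on the bookkeeping: the charges are IAO charges and the bond orders are of Wiberg's kind, in the IAO basis, at B3LYP-D3(BJ)/def2-SVP. On that scale N5-H7 has made 45% of its change in bond order at the transition state, and C7-H7 has made 48% of its change in bond order. For the hydrogen transfer, C7-H7 and N5-H7 are about equally far along at the transition state. For the carbon-carbon bond, C4-C7 has made 62% of its change in bond order at the transition state. Over the whole set, the three forming and breaking bonds have made 52% of their change in bond order on average. The skeleton that stays behind has also moved, and the calculation gives a bond order of 2.38 for C3-N5 and a bond order of 1.41 for C4-C3. On the departing fragment it gives a bond order of 2.29 for C7-O8. As for the shape of the profile, the path has a single stage.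

Now we need energies, and the convention goes on the board: unless something else is named, an energy here is an electronic energy at ωB97M-V/def2-TZVP on geometries from B3LYP-D3(BJ)/def2-SVP in the gas phase, and a barrier is counted from the minimum at the reactant end of the path. The calculation gives a 53.6 kcal/mol barrier in electronic energy above the minimum at the reactant end of the path at ωB97M-V/def2-TZVP//B3LYP-D3(BJ)/def2-SVP in the gas phase. For the overall change it gives a reaction energy of 20.4 kcal/mol in electronic energy between the minima at the two ends of the path at ωB97M-V/def2-TZVP//B3LYP-D3(BJ)/def2-SVP in the gas phase.

We go through the guesses one at a time. On the height of the climb, the blind forecast of 68.0 kcal/mol for the barrier in electronic energy above the minimum at the reactant end of the path at ωB97M-V/def2-TZVP//B3LYP-D3(BJ)/def2-SVP in the gas phase came out 14.4 kcal/mol too high. On the bond to the nitrogen, the blind forecast of 1.30 Å for N5-H7 at the transition state came out 0.03 Å too short, which counts as a hit. On the bond that releases the carbonyl carbon, the forecast of 2.15 Å for C4-C7 came out 0.04 Å too short, which counts as a hit. On where the saddle point lies along the path, the blind forecast that the transition state would be late does not hold: this is a central transition state.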